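`[N-:5]=[N+:6]=[O:2].COC(=O)[C:8](CO)=[CH2:7]`

The ring of atoms in which the bonds change holds five members, O2, N6, N5, C8 and C7, in the reaction as drawn: `[N-:5]=[N+:6]=[O:2].COC(=O)[C:8](CO)=[CH2:7]>>COC(=O)[C@@:8]1(CO)[N:5]=[N:6][O:2][CH2:7]1`. The step drawn here, read from left to right, is a 1,3-dipolar cycloaddition of nitrous oxide to an alkene. The left side has two molecules. One of them, `[N-:5]=[N+:6]=[O:2]`, is a chain of three atoms with N6 in the middle and N5 and O2 at its ends, joined by two drawn double bonds; N5 carries the formal negative charge, N6 the formal positive charge, and O2 is uncharged. The other, `[CH2:7]=[C:8](CO)C(=O)OC`, is an alkene with the double bond C7-C8. C7 is a methylene end bearing two hydrogens, and C8 bears a methyl ester group and a hydroxymethyl group. The right side has one molecule, `COC(=O)[C@:8]1(CO)[CH2:7][O:2][N:6]=[N:5]1`, a neutral five-membered ring. Two bonds are new on this side: O2-C7 joins the oxygen end of the chain to the methylene carbon, and N5-C8 joins the nitrogen end of the chain to the carbon with the two groups. O2-N6 drops to a single bond, and C7-C8 drops to a single bond. The formal charges on N5 and N6 are gone from the drawing. C8 is a stereocentre in the product, drawn as one configuration.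

Everything here is at B3LYP-D3(BJ)/def2-SVP in the gas phase, the geometries and harmonic frequencies too; the class is one in which two molecules become one; both reaction energies are taken between the separate, relaxed molecules of the two sides, the reactant side's energy being taken off the product side's. The electronic reaction energy of this step, -5.4 kcal/mol, becomes -2.4 kcal/mol with zero-point energy: the correction amounts to +3.0 kcal/mol. Joining two molecules into one turns part of their free motion into vibrations; each vibration holds zero-point energy even at absolute zero, and the product side carries more of that energy. Over 22,029 computed steps of every class in which two molecules become one (up to 28 non-hydrogen atoms), the corrections have their median at +4.5 kcal/mol; +3.4 kcal/mol to +5.6 kcal/mol holds four in five; for a similar step of a class not counted here: add 4.5 kcal/mol to its electronic reaction energy; margin 1.1 kcal/mol. That count is mostly of cycloadditions, though, and a whole class of any kind can lie outside its margin. For the 152 steps counted in this class alone the correction has a median of +3.0 kcal/mol and spans +2.5 kcal/mol to +3.4 kcal/mol in four cases of five; the step told here stands inside that range. Knowing the class sharpens the estimate: add 3.0 kcal/mol to the electronic reaction energy of a further step to reach the one with zero-point energy, margin 0.5 kcal/mol (how far that range reaches from its median); the margins told here describe the correction's spread, not the reaction energy's accuracy. Worked on this step, the rule by the count of molecules gives -0.9 kcal/mol; computed: -2.4 kcal/mol; 1.5 kcal/mol apart, outside the count's margin of 1.1 kcal/mol. With the class's median, -5.4 kcal/mol plus 3.0 kcal/mol, the estimate for this step, -2.4 kcal/mol, meets the computed value to the tenth; the nearer estimate is the class's.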